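`C[C:2](=O)[O:8]/[CH:9]=[N:4]/N`

C2-N4 has to be made and C2-O8 has to be broken in the step `C[C:2](=O)[O:8]/[CH:9]=[N:4]/N>>C[C:2](=O)[N:4](N)[CH:9]=[O:8]`. The steps classed with this one are steps that start from one molecule, taken from two public data sets and computed anew; they share one pattern of bonds with it: a carbon-nitrogen bond forms, a carbon-oxygen bond breaks, a carbon-oxygen single bond becomes a double bond and a carbon-nitrogen double bond becomes a single bond. The sorting looks at the changing bonds and at which of them share an atom, at nothing beyond in the molecule; the members hold up to 9 non-hydrogen atoms. The reactant is an open chain with no ring in it. C2 is the carbonyl carbon of an acetyl group: it bears a methyl group and a doubly bonded oxygen, and its third bond goes to O8. O8 is the bridge between that acetyl group and C9, which carries one hydrogen and is joined to N4 by a double bond. N4 has one substituent beyond C9, an amino group. The atoms C2, O8, C9 and N4 stand in a row, so C2 and N4 are three bonds apart in the reactant, and the new bond links the two ends of that row. The reacting atoms C2, O8, C9 and N4 form a ring of four atoms at the saddle point. C9-O8 rises to a double bond and C9-N4 drops to a single bond. In the product, N4 bears the acetyl group through C2, as well as the amino group and C9, and C9 is a formyl carbon, carrying its hydrogen and doubly bonded O8. Barriers from the minimum at the reactant end of the path, in electronic energy, in the gas phase, on geometries optimised at B3LYP-D3(BJ)/def2-SVP. From B3LYP/def2-SVP to B3LYP-D3(BJ)/def2-SVP this step's barrier goes from 22.3 kcal/mol to 21.9 kcal/mol: by -0.4 kcal/mol. In its class, 50 steps computed alike, the same change comes to -0.5 kcal/mol in the median and to between -1.0 kcal/mol and -0.1 kcal/mol in eight of ten: this step lies inside that span. A small median move, -0.5 kcal/mol: the allowance is what to mind; for a next step of this class computed alike, add the class's median to its barrier at B3LYP/def2-SVP and allow 0.5 kcal/mol either way for the barrier at B3LYP-D3(BJ)/def2-SVP: of the steps counted, eight of ten or more bear that out. With nothing added this step's barriers at B3LYP/def2-SVP and at B3LYP-D3(BJ)/def2-SVP lie 0.4 kcal/mol apart; the sum with the median, 21.8 kcal/mol, is 0.1 kcal/mol off, within the allowance. This step belongs to the 50 steps counted.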